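`CCC[S:1][O:4][CH2:9][C:3]#[C:2]C`

Question: with C2-S1 to be made and C9-O4 to be broken in `CCC[S:1][O:4][CH2:9][C:3]#[C:2]C>>CCC[S@@:1]([C:2](C)=[C:3]=[CH2:9])=[O:4]`, what are the two molecules, and what margin does the class of this step ask for on a further step?

As drawn, from left to right, this step is a [2,3]-sigmatropic rearrangement of a propargylic sulfenate to an allenyl sulfoxide.

The reactant `C[C:2]#[C:3][CH2:9][O:4][S:1]CCC` is the sulfenate: a propyl group sits on S1, S1 is singly bonded to O4, and O4 carries the methylene carbon C9, which is joined to the alkyne carbon C3. The other alkyne carbon, C2, bears a methyl group. The product `[CH2:9]=[C:3]=[C:2](C)[S@@:1](=[O:4])CCC` is the sulfoxide: S1 bears the propyl group, the new bond to C2 and a double bond to O4, and it is drawn with a defined configuration. C2 bears the methyl group, C3 is the central allene carbon, and C9 is a terminal methylene. C2-C3 is a triple bond in the reactant and a double bond in the product. C3-C9 rises to a double bond, and O4-S1 rises to a double bond. At the transition state S1, O4, C9, C3 and C2 form a ring of five atoms.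

Both levels are run on one set of geometries, from B3LYP-D3(BJ)/def2-SVP; reaction energies are differences between the reactant and the product, each at its lowest located minimum; all energies are electronic energies in the gas phase.

The reaction energy of this step is 5.1 kcal/mol at B3LYP-D3(BJ)/def2-SVP, -2.9 kcal/mol at ωB97M-V/def2-TZVP; that is a shift of -8.0 kcal/mol; so the reaction energy changes sign with the level.

Over 89 counted steps of this class, the same change of level shifts the reaction energy by -7.8 kcal/mol in the median, by -9.2 kcal/mol to -6.7 kcal/mol in eight of ten; this step, one of those counted, lies inside that span.

For a further step of this class, the class's rule gives its reaction energy at ωB97M-V/def2-TZVP as the one at B3LYP-D3(BJ)/def2-SVP less 7.8 kcal/mol, usually to within 1.4 kcal/mol, as far as that span reaches from the median; the margin tells how well the one level can stand in for the other in this class, not how accurate either is.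

Applied to this step, the rule turns 5.1 kcal/mol into -2.7 kcal/mol (less 7.8 kcal/mol); the calculation at ωB97M-V/def2-TZVP has -2.9 kcal/mol, a gap of 0.2 kcal/mol, inside the margin.

How often such an estimate holds was counted on some computed cases of the class; for further cases it may hold less often.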